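`COC(=O)[CH:7]=[N+:8]=[N-:6].CC(=O)N=[C:9]=[S:2]`

Two bonds have to be made here, C7-S2 and N6-C9, and no bond has to break outright. Let us write the step on the board: `COC(=O)[CH:7]=[N+:8]=[N-:6].CC(=O)N=[C:9]=[S:2]>>COC(=O)[C@@H:7]1[N:8]=[N:6]/[C:9](=N\C(C)=O)[S:2]1`. C7-N8 drops to a single bond, and S2-C9 drops to a single bond as well. The product ring has five atoms: C7, N8, N6, C9 and S2.

As drawn, from left to right, this step is a 1,3-dipolar cycloaddition of a diazo compound to an isothiocyanate. This way round at the carbon-sulfur double bond is one of several ways in which these two partners could add: at either double bond of the isothiocyanate group, and either way round at each; calculation alone does not settle which way such partners take in an experiment.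

So what do we mean when we say the barrier of this step? How high does it stand, in which kind of energy, and counted from where? Let us fix our convention: unless something else is named, barriers are counted from the separated molecules and given in electronic energy, in the gas phase, at ωB97M-V/def2-TZVP//B3LYP-D3(BJ)/def2-SVP. For the saddle point, we begin with a barrier that comes to 26.8 kcal/mol in electronic energy above the separated molecules at ωB97M-V/def2-TZVP//B3LYP-D3(BJ)/def2-SVP in the gas phase.

Zero-point energy is the vibrational energy that a molecule keeps even in its lowest state. Once we include it, the calculation gives a barrier that comes to 27.3 kcal/mol in electronic energy with zero-point energy above the separated molecules at ωB97M-V/def2-TZVP//B3LYP-D3(BJ)/def2-SVP in the gas phase. Enthalpy is the next kind on our list, and there we write a barrier that comes to 27.0 kcal/mol in enthalpy above the separated molecules at ωB97M-V/def2-TZVP//B3LYP-D3(BJ)/def2-SVP in the gas phase. Now we turn to free energy, where the harmonic treatment gives a barrier that comes to 39.4 kcal/mol in free energy (harmonic, 1 atm) above the separated molecules at ωB97M-V/def2-TZVP//B3LYP-D3(BJ)/def2-SVP in the gas phase. Handling the low modes after Grimme brings us to a barrier that comes to 40.8 kcal/mol in free energy (low modes after Grimme, 1 atm) above the separated molecules at ωB97M-V/def2-TZVP//B3LYP-D3(BJ)/def2-SVP in the gas phase. Then we change the standard state and arrive at a barrier that comes to 38.9 kcal/mol in free energy (low modes after Grimme, 1 M) above the separated molecules at ωB97M-V/def2-TZVP//B3LYP-D3(BJ)/def2-SVP in the gas phase.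

Where does the count start? Our other starting point gives a barrier that comes to 32.4 kcal/mol in electronic energy above the complex of the two partners at ωB97M-V/def2-TZVP//B3LYP-D3(BJ)/def2-SVP in the gas phase. The free-energy count from there comes out at a barrier that comes to 33.2 kcal/mol in free energy (low modes after Grimme, 1 M) above the complex of the two partners at ωB97M-V/def2-TZVP//B3LYP-D3(BJ)/def2-SVP in the gas phase. How far apart do the two zeros lie? Counted from the complex of the two partners the barrier in electronic energy at B3LYP-D3(BJ)/def2-SVP in the gas phase is 9.1 kcal/mol higher than counted from the separated molecules. One caution: in a basis of this size each partner borrows the other's basis functions once the two are close, which lowers the complex and the transition state by a few kcal/mol against the separated molecules (basis-set superposition).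

Where does the step lead? The calculation returns a 5.7 kcal/mol reaction energy in electronic energy between the minima at the two ends of the path at B3LYP-D3(BJ)/def2-SVP in the gas phase. It also returns a -5.6 kcal/mol reaction energy in electronic energy between the minima at the two ends of the path at ωB97M-V/def2-TZVP//B3LYP-D3(BJ)/def2-SVP in the gas phase.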